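A: Take the bonds on the reaction as drawn: `c1c(ccc(c1O)O)/C=C/C(O[C@@H]1C=C(C(O)=O)O[CH:6][C@@H]1OC(/C=C/c1cc(O)c(O)cc1)=O)=O.[CH:1](C(=O)OC)=[CH2:8]>>OC(=O)C1=C[C@H]([C@H]([C@H:6]([CH2:8][CH:1]C(=O)OC)O1)OC(/C=C/c1ccc(c(c1)O)O)=O)OC(=O)/C=C/c1ccc(c(O)c1)O`. C6-C8 forms, C8-C1 drops to a single bond, and the drawing shows no bond breaking. The step is an attack of a carbon radical on an alkene that carries an acceptor group.

B: What sits on the reacting atoms?

A: The substrate has a six-membered ring with one oxygen in it. Two ring carbons carry ester oxygens, and a third carries the carboxylic acid group and is double-bonded to its ring neighbour. C6 bears one hydrogen and is bonded to the ring oxygen and to one of the carbons with an ester oxygen. C8 is the methylene end of the methyl acrylate, and C1 bears its ester group. In the product the radical carbon is drawn as C1, beside that ester group.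

B: Then two things are open. How far apart are C6 and C8 at the saddle, and how much has C8-C1 stretched there?

A: The computed saddle point shows C6-C8 measuring 2.25 Å in the transition structure, and the product has a C6-C8 distance of 1.53 Å at the path's product end.

B: And the alkene carbons?

A: For that bond the calculation shows C8-C1 at 1.33 Å at the path's reactant end, a C8-C1 distance of 1.36 Å at the saddle and a C8-C1 distance of 1.48 Å at the product end of the path.

B: How high is the climb to that structure?

A: For the climb, barriers start from the partners' complex, as gas-phase free energy (298 K and 1 atm, Grimme's treatment of low modes). Energies and structures rest on a neural network potential, OrbMol v2. The step comes out with a 9.2 kcal/mol barrier. A single conformer and arrangement of the partners was followed, and a lower one may exist.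

B: And the product side?

A: There the calculation places a -22.7 kcal/mol reaction energy from start to end of the path. The potential stands in for ωB97M-V with def2-TZVPD.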